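The question is how high the barrier of the step `C[C:7](C)=[C:8](N)/[C:1](C)=[CH:6]\N>>C[C:7]1(C)[C@:8]2(N)[C@@H:6](N)[C@@:1]21C` lies and what its transition state looks like.

The forecaster could see the structures and the bonds that change; it could see no number of the calculation. The structures themselves can be read directly. In the reactant, C7 carries two methyl groups and is double-bonded to C8, and C8 bears an amino group. C8 is singly bonded to C1, which carries a methyl group and is double-bonded to C6. C6 bears the second amino group and one hydrogen. In the step two bonds form: C8-C6 forms, C1-C7 forms, C8-C7 drops to a single bond, and C1-C6 drops to a single bond. The product therefore holds two three-membered rings that share one bond, with C8 and C1 as the shared atoms.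

The forecaster reasoned that a concerted suprafacial closure would be orbitally disfavored. It pictured a twisted closure with one new bond that would still be long at the transition state. The forecaster argued that building two fused three-membered rings from a conjugated diene would cost a great deal of energy. It concluded that this cost would fix the height of the barrier. The forecaster judged that the step would be uphill and that the transition state would be late. The forecaster argued that the amino-bearing carbons C8 and C6 could best carry the delocalized electrons while the other bond formed. It expected C1-C7 to be the leading bond at the transition state and C8-C6 to be the lagging one.

Now the energies. The level is ωB97M-V/def2-TZVP//B3LYP-D3(BJ)/def2-SVP in the gas phase and the energies are given in electronic energy, unless something else is named; a barrier is counted from the minimum at the reactant end of the path. For the step from end to end, the calculation gives a 27.9 kcal/mol reaction energy in electronic energy between the minima at the two ends of the path at ωB97M-V/def2-TZVP//B3LYP-D3(BJ)/def2-SVP in the gas phase. The climb to the transition state comes out as a 73.9 kcal/mol barrier in electronic energy above the minimum at the reactant end of the path at ωB97M-V/def2-TZVP//B3LYP-D3(BJ)/def2-SVP in the gas phase. The blind forecast of 58.0 kcal/mol for the barrier in electronic energy above the minimum at the reactant end of the path at ωB97M-V/def2-TZVP//B3LYP-D3(BJ)/def2-SVP in the gas phase was 15.9 kcal/mol too low.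

Next comes the geometry of the transition state. The bond between the two amino-bearing carbons is the one to take up now. The optimised structure has a C8-C6 distance of 1.61 Å at the transition state. The forecast of 2.45 Å for C8-C6 was 0.84 Å too long. The second new bond joins C1 to the carbon with the two methyl groups. Here the optimised structure has a C1-C7 distance of 2.21 Å. The forecast of 2.05 Å for C1-C7 was 0.16 Å too short. For comparison, the path ends with a C8-C6 distance of 1.51 Å at the product end of the path and a C1-C7 distance of 1.51 Å.

The last question is how far the bonds have come. By bond order is meant the Wiberg bond order in the IAO basis, by charge the IAO charge, at B3LYP-D3(BJ)/def2-SVP. The two forming bonds show a bond order of 0.76 for C8-C6 at the transition state and a bond order of 0.50 for C1-C7. The two bonds drawn double in the diene show a bond order of 1.17 for C8-C7 and a bond order of 1.08 for C1-C6. Counted as progress, C8-C6 has made 82% of its change in bond order, and C1-C7 has made 53% of its change in bond order. The blind forecast that C1-C7 would lead does not hold: C8-C6 is the leading bond. The two forming bonds have made 68% of their change in bond order on average. The blind forecast that the transition state would be late holds: this is a late transition state.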